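What can be read off the drawing before any energy is asked for? The reactant `[CH:4]1=[CH:2]C[C@@H:8](c2cccnc2)[CH:6]=[CH:7]1` has a six-membered carbon ring with two double bonds, and a pyridyl group attached to it. That group sits on C8, a saturated carbon that also carries H8. On one side C8 is joined to C6, where the diene C6, C7, C4, C2 begins; on the other side a methylene group links it to C2. In the product `[CH:7]1=[CH:4][CH2:2]C[C:8](c2cccnc2)=[CH:6]1` the hydrogen stands on C2. H8-C8 breaks and H8-C2 forms. C8-C6 rises to a double bond, C6-C7 drops to a single bond, C7-C4 rises to a double bond, and C4-C2 drops to a single bond. The pyridyl carbon ends up as one end of the new diene.

What would one expect from this alone? The forecaster pictured a hydrogen shared between its two carbons in a cyclic arrangement, and it reasoned that the whole change would run in a single stage with no intermediate. The forecaster thought that such a shift should be costly. It reasoned that the pyridyl group would come into conjugation with the diene in the product, and that the transition state should take a share of this benefit. The barrier was therefore expected to sit somewhat under that of a ring without the substituent. The forecaster argued that a product made more stable in this way should place the transition state early. The forecaster also assumed that the loosening of the old bond to hydrogen would start the motion, and that the new bond would be completed afterward.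

Two conventions have to be fixed before anything can be checked. On energies: unless something else is named, an energy here is an electronic energy at B3LYP-D3(BJ)/def2-SVP in the gas phase, and a barrier is counted from the minimum at the reactant end of the path. On bonding, the bond orders are of Wiberg's kind, in the IAO basis.

Where does H8 stand close to the top of the path, and what does that position cost? In the calculation, 48% into the stretch of the path in which the bonds change, the electronic energy at B3LYP-D3(BJ)/def2-SVP in the gas phase stands at 38.2 kcal/mol above the minimum at the reactant end of the path; H8-C2 is 1.58 Å long (bond order 0.36), H8-C8 is 1.47 Å long (0.49). How high is the top itself? The path culminates in a barrier of 38.5 kcal/mol in electronic energy above the minimum at the reactant end of the path at B3LYP-D3(BJ)/def2-SVP in the gas phase. Recomputed on the same geometry, the step has a barrier of 41.1 kcal/mol in electronic energy above the minimum at the reactant end of the path at ωB97M-V/def2-TZVP//B3LYP-D3(BJ)/def2-SVP in the gas phase. On the height, the blind forecast of 37.0 kcal/mol for the barrier in electronic energy above the minimum at the reactant end of the path at B3LYP-D3(BJ)/def2-SVP in the gas phase lies 1.5 kcal/mol under the calculated value and counts as a hit.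

And the location of that top? The transition state comes at 52% of the stretch of the path in which the bonds change. The blind forecast that the transition state would be early does not hold: judged by how far the bond changes have come, the transition state is central.

The next thing to look at is the product side of the path, with the same two distances to H8. There, 77% into the stretch of the path in which the bonds change, the electronic energy at B3LYP-D3(BJ)/def2-SVP in the gas phase stands at 26.0 kcal/mol above the minimum at the reactant end of the path; H8-C2 is 1.25 Å long (bond order 0.75), H8-C8 is 1.79 Å long (0.13).

Is there any pause between the two ends? As for the course of the path, the blind forecast that the path would run in one stage holds: along the path the bonds change in one stage.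

What remains is the sequence of the two bonds to hydrogen. The computed path shows that H8-C8 reaches half of its change at 50% of the stretch of the path in which the bonds change, and that H8-C2 reaches half of its change at 55% of that stretch. The blind forecast that H8-C8 would change before H8-C2 along the path stays open: the calculation does not settle it.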